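Let's start with the step as it stands on the board: `C[S@:3](=O)c1cccc(OC(F)(F)F)c1.FC(F)(F)[C:1](=[O:4])[O:6][OH:7]>>C[S:3](=O)(c1cccc(OC(F)(F)F)c1)=[O:7].FC(F)(F)[C:1]([OH:4])=[O:6]`. Look at the sulfur. S3 carries a methyl group, an oxygen and an aryl ring, and that ring has a trifluoromethoxy group in the meta position. Now look at the other molecule. C1 carries a trifluoromethyl group, is double-bonded to O4 and single-bonded to O6, and O6 is joined to O7, which carries H7. The step drawn here, read from left to right, is an oxidation of a sulfoxide to a sulfone by a peracid. The barrier is computed for the neutral sulfoxide and the neutral peracid in the gas phase, so it gives no rate, and this step alone does not show how a sulfoxide compares with its sulfide. Partner A is `C[S@:3](=O)c1cccc(OC(F)(F)F)c1`, which bears S3, and partner B is `[O:4]=[C:1]([O:6][OH:7])C(F)(F)F`, which bears C1, O4, H7, O6 and O7.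

What has to change? You can read it straight off the drawing. Two bonds form and two break: S3-O7 forms and H7-O4 forms, while O7-O6 breaks and O7-H7 breaks. O7 takes part in three of those four bonds. In the drawing, C1-O4 drops to a single bond and O6-C1 rises to a double bond. That leaves you with some open questions. Do the four bonds move at once, or does one run ahead? And which partner supplies the electrons?

Take the electrons to begin with. Compare the frontier orbitals of the two partners: the gap from the HOMO of partner B to the LUMO of partner A at B3LYP-D3(BJ)/def2-SVP, 7.5 eV, is larger than the gap from the HOMO of partner A to the LUMO of partner B at B3LYP-D3(BJ)/def2-SVP, 4.8 eV.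

Now go to the saddle point, which has a single imaginary frequency of 302i cm-1. The optimised structure has S3-O7 at 2.20 Å and H7-O4 at 1.81 Å and O7-H7 at 1.00 Å and O7-O6 at 1.74 Å at the transition state. For comparison, the two bonds of O7 that must break start with O7-H7 at 0.99 Å at the reactant end of the path and O7-O6 at 1.43 Å. How far has each bond come? Here the bond orders are of Wiberg's kind, in the IAO basis and the charges are IAO charges, at B3LYP-D3(BJ)/def2-SVP. O7-O6 has made 42% of its change in bond order at the transition state, while S3-O7 has made 26% of its change in bond order. And the hydrogen? O7-H7 has made 2% of its change in bond order, and H7-O4 has made 7% of its change in bond order. What about the sequence? Along the path O7-O6 changes before S3-O7, and along the path S3-O7 changes before O7-H7. Which atoms take part in the motion across the saddle point? O7-O6 makes up 53% of the stretching of the four forming and breaking bonds in the imaginary mode, and S3-O7 makes up 46% of the stretching of the four forming and breaking bonds in the imaginary mode.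

Back to the electrons: has charge actually moved between the partners by this point? Partner A has given up 0.37 e of charge at the transition state. On the sulfur you go from a charge of 1.07 e on S3 at the reactant end of the path to a charge of 1.27 e on S3 at the transition state.

Where on the path does all this lie? On average the four forming and breaking bonds stand at 19% of their change in bond order, and this is an early transition state. Is there an intermediate to look for? The path runs in one stage.

Only now do you ask how high the climb is. What follows is electronic energy at ωB97M-V/def2-TZVP on geometries from B3LYP-D3(BJ)/def2-SVP in the gas phase, with each barrier counted from the complex of the two partners, wherever nothing else is named. The calculation gives a 17.3 kcal/mol barrier at ωB97M-V/def2-TZVP//B3LYP-D3(BJ)/def2-SVP in the gas phase, in electronic energy, above the complex of the two partners. And where does the step end? In the calculation it ends with a -81.5 kcal/mol reaction energy at ωB97M-V/def2-TZVP//B3LYP-D3(BJ)/def2-SVP in the gas phase, in electronic energy, between the minima at the two ends of the path.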